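`Fc1c(F)c(F)c([C@H:11]2[CH:4]=[CH:6][CH2:1][CH:9]=[CH:3]2)c(F)c1F`

H11-H1 to be made, H11-C11 and C1-H1 to be broken: what does each reacting atom bear in `Fc1c(F)c(F)c([C@H:11]2[CH:4]=[CH:6][CH2:1][CH:9]=[CH:3]2)c(F)c1F>>Fc1c(F)c(F)c(-[c:11]2[cH:4][cH:6][cH:1][cH:9][cH:3]2)c(F)c1F.[H][H]`, and which further bonds change around them? As drawn, from left to right, this step is a loss of dihydrogen from a cyclohexa-1,4-diene to an arene. The reactant has a ring of six carbons, running C11, C4, C6, C1, C9, C3 and back to C11, with double bonds at C4-C6 and C9-C3. The two saturated ring carbons, C11 and C1, stand opposite each other, with C4 and C6 on one path between them and C3 and C9 on the other. C11 bears H11 and the pentafluorophenyl group, a benzene ring with five fluorine atoms whose sixth carbon is joined to C11. C1 bears H1 and a second hydrogen, and it carries no other substituent. C4, C6, C9 and C3 bear one hydrogen each. Two bonds break, H11-C11 and C1-H1, and one forms, H11-H1, so one hydrogen from each saturated carbon departs in a single molecule of dihydrogen. Inside the ring, C11-C4, C11-C3, C6-C1 and C1-C9 rise from single bonds to arene ring bonds, and C4-C6 and C9-C3 drop from double bonds to arene ring bonds. The bond from C11 to the pentafluorophenyl group stays, and so do the five carbon-fluorine bonds and the hydrogens at C4, C6, C9 and C3. In the products the six-carbon ring is a new benzene ring: C11 bears only the pentafluorophenyl group, C1 only its second hydrogen, and H11-H1 stands apart as dihydrogen. In this class one molecule passes through the saddle point; level, geometries and harmonic frequencies: B3LYP-D3(BJ)/def2-SVP; an ideal gas, 298.15 K, 1 atm; barriers count from the reactant at its lowest located minimum. The Gibbs free energy of activation is the electronic barrier plus the changes in zero-point energy and thermal enthalpy, plus the entropy term, which is minus the temperature times the change in entropy. The barrier goes from 46.3 kcal/mol in electronic energy to 41.8 kcal/mol in free energy: by -4.5 kcal/mol. Over 74 counted reactions of the class: a median of -4.0 kcal/mol, -4.3 kcal/mol to -3.5 kcal/mol for four in five; here it lies under that range. Among these reactions a correction of -4.0 kcal/mol brought the electronic barrier to the one in free energy, within a margin of 0.5 kcal/mol, in at least four cases in five. 46.3 kcal/mol less 4.0 kcal/mol leaves 42.3 kcal/mol; computed: 41.8 kcal/mol; the gap, 0.5 kcal/mol, lies inside the margin; the margin is the longer of that range's two sides from the median, so a reaction beyond the end nearer the median can still lie inside it.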